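Start with nothing but the drawing: `c1csc([C:3]#[N+:1][O-:6])c1.C/[CH:4]=[CH:7]/Br>>C[C@H:4]1[O:6][N:1]=[C:3](c2cccs2)[C@@H:7]1Br`. Partner A is `[O-:6][N+:1]#[C:3]c1cccs1`, which bears N1, C3 and O6, and partner B is `C/[CH:4]=[CH:7]/Br`, which bears C4 and C7. A thiophene ring sits on C3, a methyl group on C4 and a bromine atom on C7. N1 stands between C3 and O6. The step drawn here, read from left to right, is a 1,3-dipolar cycloaddition of a nitrile oxide to an alkene.

What can be claimed from the structures alone? Two bonds form, C3-C7 and O6-C4. C7-C4 drops to a single bond, and C3-N1, drawn triple on the left, is drawn double on the right. The product holds a ring of five atoms, with the methyl group and the bromine atom on neighbouring ring carbons. What remains open? How long are the new bonds at the saddle point, how far have they come there, does any intermediate interrupt the path, and what does the passage cost? A drawing settles none of this.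

The optimised saddle point, with a single imaginary frequency of 444i cm-1, has C3-C7 at 2.19 Å and O6-C4 at 2.27 Å at the transition state. Set against these lengths are C3-C7 at 1.50 Å at the product end of the path and O6-C4 at 1.45 Å. A length is one measure, and a second is needed. The charges are IAO charges and the bond orders are of Wiberg's kind, in the IAO basis, at B3LYP-D3(BJ)/def2-SVP. On that measure, the bond order of C3-C7 at the transition state, 0.31, is larger than that of O6-C4, 0.23. On average the two forming bonds stand at 28% of their change in bond order at the transition state. The bonds already present show C3-N1 with a bond order of 2.02 and C7-C4 with a bond order of 1.60.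

What do the atoms of one new bond carry as they meet? O6 goes with -0.36 e on O6 at the reactant end of the path beside -0.31 e on O6 at the transition state. Its partner atom goes with -0.11 e on C4 at the reactant end of the path beside -0.07 e on C4 at the transition state.

Where does the saddle point lie between the two ends? The transition state is early. Does an intermediate interrupt the way? The path has a single stage.

Now the cost, and how firmly it can be stated. Unless something else is named, an energy here is an electronic energy at ωB97M-V/def2-TZVP on geometries from B3LYP-D3(BJ)/def2-SVP in the gas phase and a barrier is counted from the separated molecules. In the calculation, on the geometries optimised at B3LYP-D3(BJ)/def2-SVP, the saddle point's and those of the minima on both sides, the barrier in electronic energy above the separated molecules in the gas phase comes to 9.4 kcal/mol at B3LYP-D3(BJ)/def2-SVP, 11.8 kcal/mol at B3LYP-D3(BJ)/def2-TZVP, 17.4 kcal/mol at M06-2X/def2-TZVP, 16.7 kcal/mol at ωB97X-D/def2-TZVP and 13.7 kcal/mol at ωB97M-V/def2-TZVP. Which partner pays for being bent into shape? The electronic distortion energy of partner A at B3LYP-D3(BJ)/def2-SVP in the gas phase, 20.0 kcal/mol, is larger than that of partner B, 5.9 kcal/mol. Against that cost stands an electronic interaction energy of -16.6 kcal/mol between the two distorted partners at the transition state at B3LYP-D3(BJ)/def2-SVP in the gas phase.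

Where does the step end? The calculation closes it with a reaction energy of -52.1 kcal/mol in electronic energy between the separate, relaxed molecules of the two sides at ωB97M-V/def2-TZVP//B3LYP-D3(BJ)/def2-SVP in the gas phase.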